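Let me read the drawing. The step is `C[N:4]1[CH2:1][C@:9](C)(Oc2ccccc2)[C:8]1=O>>C[N:4]=[C:8]=O.C[C:9](Oc1ccccc1)=[CH2:1]`. The reactant is a four-membered ring of N4, C1, C9 and C8. N4 carries a methyl group. C1 is a plain methylene. C9 is quaternary: it carries a methyl group and a phenoxy group, and it is bonded to C8. C8 is the carbonyl carbon of the ring, bonded to both N4 and C9.

As drawn, from left to right, this step is a [2+2] cycloreversion of a beta-lactam to an alkene and an isocyanate.

Now the right side. Two molecules stand there. One is `C[N:4]=[C:8]=O`: N4 keeps its methyl group and C8 keeps its oxygen. The other is `[CH2:1]=[C:9](C)Oc1ccccc1`: C9 keeps its methyl and phenoxy groups, and C1 is a terminal methylene. So I can mark the ring bonds. Two bonds break: C9-C8 and C1-N4. In the ring these two lie opposite each other. C9-C1 and N4-C8 are the remaining ring bonds. C9-C1 rises to a double bond. N4-C8 rises to a double bond. The phenoxy oxygen stays on C9 in both drawings. No bond to either methyl group changes in the drawing. I commit to that reading.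

Now I set my conventions. Unless the sentence names something else, read every energy as electronic energy at B3LYP-D3(BJ)/def2-SVP in the gas phase and every barrier as measured from the minimum at the reactant end of the path. The bond orders are of Wiberg's kind, in the IAO basis and the charges are IAO charges.

I follow the ring atoms along the path. How long are C9-C8 and C1-N4 at the midpoint of the stretch? 50% into the stretch of the path in which the bonds change, the electronic energy at B3LYP-D3(BJ)/def2-SVP in the gas phase stands at 55.1 kcal/mol above the minimum at the reactant end of the path; C9-C8 is 1.79 Å long (bond order 0.62), C1-N4 is 2.10 Å long (0.50).

I note those values and keep my eyes on C9, C8, C1 and N4. Where does the transition state lie? The transition state is reached at 65% of the stretch of the path in which the bonds change. How high is it? The calculation puts the climb at a barrier that comes to 59.1 kcal/mol in electronic energy above the minimum at the reactant end of the path at B3LYP-D3(BJ)/def2-SVP in the gas phase. Beside it stands a barrier that comes to 61.6 kcal/mol in electronic energy above the minimum at the reactant end of the path at ωB97M-V/def2-TZVP//B3LYP-D3(BJ)/def2-SVP in the gas phase. Is this transition state early or late? Early or late is judged here by the bond orders: on average the two breaking bonds have come 64% of their way at the transition state (early under 40%, late over 60%), which makes it late; the place on the way, in per cent of the stretch, is a second measure.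

I write that down and turn back to the ring bonds. And how long are C9-C8 and C1-N4 near the close of the stretch? 96% into the stretch of the path in which the bonds change, the electronic energy at B3LYP-D3(BJ)/def2-SVP in the gas phase stands at 45.6 kcal/mol above the minimum at the reactant end of the path; C9-C8 is 2.27 Å long (bond order 0.08), C1-N4 is 2.34 Å long (0.03). The point at 96% of that stretch is not the path's end: its energy stands 40.0 kcal/mol above the minimum at the product end of the path. The step comes with a 5.6 kcal/mol reaction energy in electronic energy between the minima at the two ends of the path at B3LYP-D3(BJ)/def2-SVP in the gas phase.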